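Start with what hangs on the reacting atoms, since the drawing of the reaction shows all of it: `ClC=[C:3]=[O:9].CC(C)[C:7](C)=[C:4]=O>>CC(C)[C@:7]1(C)/[C:3](=C/Cl)[O:9][C:4]1=O`. The step drawn here, read from left to right, is a [2+2] cycloaddition of two ketenes to a 4-alkylidene beta-lactone (the diketene type). The left-hand partner, `[O:9]=[C:3]=CCl`, is a ketene with C3 in the middle of its chain of double bonds. C3 is double-bonded to O9 on one side and to an unlabelled carbon on the other, and that neighbouring carbon carries one chlorine and one hydrogen. The right-hand partner, `C[C:7](=[C:4]=O)C(C)C`, is a ketene too, and its middle carbon is C4. C4 is double-bonded to an unlabelled oxygen and to C7. C7 is the substituted end of this molecule: it carries a methyl group and an isopropyl group, and no hydrogen.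

Now for the bonds, which are plain bookkeeping on the drawing. Two bonds form, one from each partner to the other. The C7-C3 bond forms, joining the substituted end of one ketene to the middle carbon of the other. The C4-O9 bond forms, joining the middle carbon of that same ketene to the oxygen of the chlorinated one. In the same step, C7-C4 drops to a single bond, and C3-O9 drops to a single bond.

The product, `CC(C)[C@@:7]1(C)[C:4](=O)[O:9]/[C:3]1=C\Cl`, holds a new four-membered ring of C7, C3, O9 and C4. C7 now bears the methyl group, the isopropyl group, C3 and C4, and it is a stereocentre as drawn. C3 bears O9 and a double bond out of the ring to the carbon with the chlorine and the hydrogen. C4 bears O9, C7 and its carbonyl oxygen.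

Electronic energies in the gas phase, barriers from the separated molecules; both levels on geometries from B3LYP-D3(BJ)/def2-SVP. At B3LYP-D3(BJ)/def2-SVP this step's barrier is 9.4 kcal/mol, at ωB97M-V/def2-TZVP 10.0 kcal/mol: a move by +0.6 kcal/mol. Among the 266 steps of its class computed alike the median move is +2.4 kcal/mol; between +0.7 kcal/mol and +3.4 kcal/mol lie eight of ten: this step lies under the lower end of that span. What to allow for on a next step of this class computed alike: 1.7 kcal/mol around the barrier at B3LYP-D3(BJ)/def2-SVP with the class's median added, as in eight of ten or more of these steps. This step's own sum, 11.8 kcal/mol, misses its barrier at ωB97M-V/def2-TZVP by 1.8 kcal/mol: more than the allowance.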